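The bonds to be made and broken stand in `C[C:9]1(C)[C:7](=O)[NH:8]1.C=[C:1]=[O:2]>>C=[C:1]([OH:2])[C:9](C)(C)[N:8]=[C:7]=O`: C9-C1 and O2-H8 form, C9-C7 and N8-H8 break. The class of this step gathers steps that start from two molecules, drawn from a public data set and recomputed alike, in each of which, as here, a carbon-carbon bond forms, a hydrogen-oxygen bond forms, a carbon-carbon bond breaks, a hydrogen-nitrogen bond breaks, a carbon-nitrogen single bond becomes a double bond and a carbon-oxygen double bond becomes a single bond. Of a structure only the changing bonds, and which of them have an atom in common, decide on membership; 10 non-hydrogen atoms is the largest member's size. One reactant, `C[C:9]1(C)[NH:8][C:7]1=O`, is a three-membered lactam whose ring consists of C9, C7 and N8. C9 bears two methyl groups, C7 bears the carbonyl oxygen, and N8 bears H8. The other reactant, `C=[C:1]=[O:2]`, is ketene: C1 stands between a methylene end and O2, with a double bond to each. The new bond C9-C1 joins the dimethyl-substituted ring carbon to the ketene carbon, and the C9-C7 bond that is lost is the ring bond to the carbonyl carbon. H8 passes from the ring nitrogen N8 to the ketene oxygen O2. In the same step C1-O2 drops to a single bond and N8-C7 rises to a double bond. At the saddle point the reacting atoms C9, C1, O2, H8, N8 and C7 form a ring of six atoms. The product, `C=[C:1]([OH:2])[C:9](C)(C)[N:8]=[C:7]=O`, is an open-chain enol: C1 now bears the hydroxyl oxygen O2 and C9, and C9 bears the isocyanate group, attached through N8. On geometries from B3LYP-D3(BJ)/def2-SVP throughout: electronic energies in the gas phase, with barriers from the separated molecules. +1.5 kcal/mol: by so much this step's barrier moves from M06-2X/def2-TZVP, 34.8 kcal/mol, to ωB97M-V/def2-TZVP, 36.3 kcal/mol. Over 98 steps of the class, computed alike, that change has a median of +1.6 kcal/mol; its middle eight tenths run from +0.6 kcal/mol to +2.7 kcal/mol: this step lies inside that span. The rule to carry over to a next step of this class computed alike: barrier at M06-2X/def2-TZVP plus the class's median gives the barrier at ωB97M-V/def2-TZVP, within 1.1 kcal/mol for eight of ten or more of the steps counted. This step's own barriers, 34.8 kcal/mol at M06-2X/def2-TZVP and 36.3 kcal/mol at ωB97M-V/def2-TZVP, differ by 1.5 kcal/mol; adding the median gives 36.4 kcal/mol and leaves 0.1 kcal/mol: within the allowance. This step is itself among the 98 steps counted.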